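`Fc1ccc([CH2:1]/[CH:9]=[CH:6]\[CH:8]=[CH:4]/[CH:3]=[CH2:2])cc1>>Fc1ccc(/[CH:1]=[CH:9]/[CH:6]=[CH:8]\[CH:4]=[CH:3]/[CH3:2])cc1`

`OC[CH2:1]/[CH:9]=[CH:6]\[CH:8]=[CH:4]/[CH:3]=[CH2:2]>>OC/[CH:1]=[CH:9]/[CH:6]=[CH:8]\[CH:4]=[CH:3]/[CH3:2]`

Taken from left to right as drawn, the one reaction is a [1,7]-sigmatropic hydrogen shift and so is the other.

One group is all that is changed between the two drawings: the 4-fluorophenyl member has a 4-fluorophenyl ring on C1, and the hydroxymethyl member has a hydroxymethyl group there. On the left-hand side of each reaction stands a chain of seven labelled carbons, running C1, C9, C6, C8, C4, C3, C2, with H1 on C1 and a methylene end at C2. On the right-hand side stands the same chain with the former H1 on C2, now a methyl end, and with C1 as an alkene carbon. The bond changes are the same in both reactions. H1-C2 forms and H1-C1 breaks. C1-C9, C6-C8 and C4-C3 each rise to a double bond, and C9-C6, C8-C4 and C3-C2 each drop to a single bond. On both sides the changed group sits directly on C1, an atom whose bonds change, at the opposite end of the chain from C2. In the 4-fluorophenyl member the fluorine stands on the ring carbon opposite the one bonded to C1. In the hydroxymethyl member the oxygen stands on the carbon bonded to C1.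

Neither the kind of energy nor the level changes: each number is an electronic reaction energy at B3LYP-D3(BJ)/def2-SVP; one definition serves both members: right-hand side less left-hand side, taken between the reactant and the product, each at its lowest located minimum; lower means further towards the negative; at 1.0 kcal/mol or less apart, two reaction energies are too close to call; structures are not part of the comparison: reactants and products are the gas-phase ones in both media.

For the reaction energy in the gas phase the calculation returns -7.8 kcal/mol for the 4-fluorophenyl member and -1.5 kcal/mol for the hydroxymethyl member, so that the 4-fluorophenyl member lies 6.3 kcal/mol lower.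

The reaction energies in a conductor-like polarizable continuum model of acetonitrile are -8.0 kcal/mol (the 4-fluorophenyl member) and -2.3 kcal/mol (the hydroxymethyl member); the 4-fluorophenyl member's reaction energy is the lower of the two, by 5.7 kcal/mol.

Subtracting the 4-fluorophenyl member's reaction energy from the hydroxymethyl member's gives the energy of a formal exchange: the hydroxymethyl member's reaction forwards, the 4-fluorophenyl member's backwards.

From the gas phase to the conductor-like model of acetonitrile, -0.2 kcal/mol is the shift of the 4-fluorophenyl member's reaction energy and -0.8 kcal/mol that of the hydroxymethyl member's; the difference reads +6.3 kcal/mol in the gas phase and +5.7 kcal/mol in the conductor-like model of acetonitrile and so changes by 0.6 kcal/mol.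

In this class, where 140 pairs of 63 reactions are counted, by size, reaction energies shift by 0.2 kcal/mol in the median and differences change by 0.2 kcal/mol; eight in ten differences change by no more than 0.6 kcal/mol; of 90 pairs with a lower member in the gas phase, that member is still the lower in the conductor-like model of acetonitrile in 87, the other one in none, and the call is too close in 3; that count includes this pair.

For one more pair from the class, take the difference as it stands in the gas phase and use that value in the conductor-like model of acetonitrile: eight pairs out of ten stay within 0.6 kcal/mol; the ranking is kept in 87 of 90 ranked pairs; in this class one reaction energy alone shifts no more than a difference changes: 0.2 kcal/mol against 0.2 kcal/mol in the median; the 0.6 kcal/mol reflects how the differences scatter, not how accurate the continuum model is.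

In this pair the difference changes by 0.6 kcal/mol, within the rule's 0.6 kcal/mol; and the 4-fluorophenyl member keeps the lower reaction energy from the gas phase to the conductor-like model of acetonitrile.

How often such an estimate holds was counted on some computed cases of the class; for further cases it may hold less often.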